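`[H]/N=C1\OC[O:7][CH2:5]1`

C5 is a methylene carbon in a ring, and it carries H5a and H5b. One of its neighbours is O7, a ring oxygen. The other is a ring carbon that bears an imine group, whose nitrogen carries one hydrogen. The whole reaction as drawn is `[H]/N=C1\OC[O:7][CH2:5]1>>[H][H].[H]/N=C1\OC[O+:7]=[C-:5]1`.

The class of this step gathers steps that start from one molecule, drawn from two public data sets and recomputed at one level, in each of which, as here, a hydrogen-hydrogen bond forms, two carbon-hydrogen bonds break and a carbon-oxygen single bond becomes a double bond.

The class takes in which changing bonds share an atom and leaves out all else in a structure; in size the members go up to 8 non-hydrogen atoms.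

What is the starting molecule? It is `[H]/N=C1/[CH2:5][O:7]CO1`, a single five-membered ring of three carbons and two oxygens. Beside C5 and the imine-bearing carbon, the third ring carbon is a second methylene group, and it lies between O7 and the other ring oxygen. That other oxygen closes the ring at the imine-bearing carbon.

Which bonds change? All four changes centre on C5. The C5-H5b bond breaks and the C5-H5a bond breaks. The H5b-H5a bond forms between those two hydrogens, and C5-O7 rises to a double bond.

What comes out? H5a and H5b make up dihydrogen, `[H][H]`. The other product is `[H]/N=C1/[C-:5]=[O+:7]CO1`. In it C5 bears no hydrogen and a formal negative charge, and O7 bears a formal positive charge.

What shape do the reacting atoms take at the saddle point? C5, H5a and H5b form a ring of three atoms there, and O7 lies outside it.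

The two barriers told here count from the minimum at the reactant end of the path; in this class one molecule passes through the saddle point; all at B3LYP-D3(BJ)/def2-SVP, geometries and harmonic frequencies too, as an ideal gas at 298.15 K and 1 atm. A Gibbs free energy of activation adds to the electronic barrier the changes in zero-point energy, thermal enthalpy and, times minus the temperature, entropy. In free energy the barrier of this step reads 81.0 kcal/mol, in electronic energy 87.7 kcal/mol: they differ by the correction, -6.7 kcal/mol. One molecule keeps its translation and nearly all its rotation: the entropy term alone comes to -0.2 kcal/mol. The class is counted over 64 steps: their median correction is -6.5 kcal/mol, and four in five of them fall between -7.2 kcal/mol and -6.1 kcal/mol; the step told here lies inside that range. With only the electronic barrier of a further step in hand: take off 6.5 kcal/mol, keep 0.7 kcal/mol as margin; at least four of five counted steps lay inside. The rule's answer for this step is 81.2 kcal/mol, the calculated barrier 81.0 kcal/mol; they part by 0.2 kcal/mol: inside the margin.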